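`O=[C:10]1[C@H:9]2[CH:4]=[CH:6][C@@:8](C(F)(F)F)([O:1]1)[C:7](C(F)(F)F)=[CH:11]2>>O=[C:10]=[O:1].FC(F)(F)[c:8]1[cH:6][cH:4][cH:9][cH:11][c:7]1C(F)(F)F`

`C[C:7]1=[CH:11][C@H:9]2[C:10](=O)[O:1][C@:8]1(C(F)(F)F)[CH:6]=[CH:4]2>>O=[C:10]=[O:1].C[c:7]1[c:8](C(F)(F)F)[cH:6][cH:4][cH:9][cH:11]1`

The two reactions shown share their class: either one, taken from left to right as drawn, is a retro-Diels-Alder loss of carbon dioxide from the bicyclic adduct of a 2-pyrone and an alkyne.

One group separates the two structures: C7 carries a trifluoromethyl group in the trifluoromethyl member and a methyl group in the methyl member. In both members the left-hand side is one molecule, a six-membered carbon ring of C4, C6, C8, C7, C11 and C9, spanned between C9 and C8 by a bridge of the carbonyl carbon C10 and the ring oxygen O1. The right-hand side is two molecules: carbon dioxide, built from C10, O1 and the carbonyl oxygen, and a benzene ring, built from the six ring carbons. Two bonds break, C9-C10 and C8-O1. The right-hand side has no bond between atoms that stand unbonded on the left-hand side. O1-C10 rises to a double bond. C9-C4, C9-C11, C6-C8 and C8-C7, drawn single on the left-hand side, gain double-bond character as bonds of the benzene ring. C4-C6 and C11-C7, drawn double on the left-hand side, are bonds of that ring on the right-hand side. The changed group sits on C7 on both sides. On the left-hand side C7 is a doubly bonded carbon, directly bonded to C8, one end of the broken C8-O1, and separated by C11 from C9, one end of the broken C9-C10. On the right-hand side the group sits on a benzene ring carbon next to C8, with C11 between it and C9.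

The four reaction energies are electronic energies, computed for the gas phase; the same structures, those optimised at B3LYP-D3(BJ)/def2-SVP, are used at both levels; two reaction energies within 1.0 kcal/mol of each other are too close to call; otherwise the more negative one is named as the lower; one definition serves both members: right-hand side less left-hand side, taken between the separate, relaxed molecules of the two sides.

At B3LYP-D3(BJ)/def2-SVP the reaction energy of the trifluoromethyl member is -49.9 kcal/mol and that of the methyl member -49.1 kcal/mol; neither is named as the lower, since 0.8 kcal/mol is too close to call.

The trifluoromethyl member's reaction energy at ωB97M-V/def2-TZVP amounts to -45.7 kcal/mol, the methyl member's to -44.6 kcal/mol: the trifluoromethyl member is lower in reaction energy by 1.1 kcal/mol.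

Run the methyl member's reaction forwards and the trifluoromethyl member's backwards, on paper: the energy of that exchange is the methyl member's reaction energy less the trifluoromethyl member's.

On going from B3LYP-D3(BJ)/def2-SVP to ωB97M-V/def2-TZVP the reaction energy of the trifluoromethyl member shifts by +4.2 kcal/mol, the one of the methyl member by +4.5 kcal/mol; the difference was +0.8 kcal/mol and becomes +1.1 kcal/mol: a change of 0.3 kcal/mol.

Within the class (326 counted pairs from 245 reactions), the median sizes are 3.7 kcal/mol for the shift of a reaction energy and 0.3 kcal/mol for the change of a difference; in eight pairs out of ten the change stays at 0.6 kcal/mol or less; ranking is possible at B3LYP-D3(BJ)/def2-SVP for 247 pairs: at ωB97M-V/def2-TZVP the ranking comes out the same in 227, opposite in none, too close to call in 20; this pair is one of the pairs counted for the class.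

If a further pair from the class is to be judged, the difference at B3LYP-D3(BJ)/def2-SVP is kept as the estimate at ωB97M-V/def2-TZVP, with 0.6 kcal/mol either way covering eight cases out of ten; of the 247 ranked pairs the ranking survives in 227; a difference changes by 0.3 kcal/mol in the median, a reaction energy on its own shifts by 3.7 kcal/mol: at least twice as much; what is measured is the change of level, not the error of either level.

In this pair the difference changes by 0.3 kcal/mol, within the rule's 0.6 kcal/mol; at B3LYP-D3(BJ)/def2-SVP no lower member can be named, while at ωB97M-V/def2-TZVP the trifluoromethyl member lies lower.

How often such an estimate holds was counted on some computed cases of the class; for further cases it may hold less often.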